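`Cl/[CH:7]=[CH:1]/[CH:3]=[CH2:2].Fc1c(F)c(F)c(C[CH:8]=[O:6])c(F)c1F`

Both reactions share the aldehyde `[O:6]=[CH:8]Cc1c(F)c(F)c(F)c(F)c1F`, whose carbon C8 and oxygen O6 are the reacting atoms, and both share the four-carbon chain of the diene, C2, C3, C1 and C7. The chloro case is drawn as `Cl/[CH:7]=[CH:1]/[CH:3]=[CH2:2].Fc1c(F)c(F)c(C[CH:8]=[O:6])c(F)c1F>>Fc1c(F)c(F)c(C[C@@H:8]2[CH2:2][CH:3]=[CH:1][C@@H:7](Cl)[O:6]2)c(F)c1F`. C2-C8 forms at the methylene end of the diene and C7-O6 forms at the other end, so a six-membered ring closes that holds O6. C3-C1 rises to a double bond in the same step. C2-C3 drops to a single bond, as do C1-C7 and C8-O6.

One thing differs: the group on C7. It is chlorine in the chloro member and a nitro group in the other, whose diene is `[CH2:2]=[CH:3]/[CH:1]=[CH:7]/[N+](=O)[O-]`. C7 gains a bond to O6, so the change sits directly on a reacting atom. How high does the barrier stand in each member? Which of the two new bonds answers to the change, the one at the substituted carbon or the one at the methylene end? And where does the step end?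

For the energies, unless the sentence names something else, read every energy as electronic energy at ωB97M-V/def2-TZVP on geometries from B3LYP-D3(BJ)/def2-SVP in the gas phase and every barrier as measured from the separated molecules. The calculation ties the change of group to the barrier directly: from the chloro member to the nitro member the barrier in electronic energy above the separated molecules at ωB97M-V/def2-TZVP//B3LYP-D3(BJ)/def2-SVP in the gas phase goes up by 3.1 kcal/mol, from 24.3 kcal/mol to 27.4 kcal/mol. Beside this stands a second comparison of the same two saddle points, in which the barrier in electronic energy above the separated molecules at B3LYP-D3(BJ)/def2-SVP in the gas phase for the chloro member, 18.0 kcal/mol, is lower than that for the nitro member, 20.9 kcal/mol.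

Now the transition states. The reacting atoms form a ring of six atoms at each saddle point, with the exo shape in each. Bond orders are Wiberg bond orders in the IAO basis, at B3LYP-D3(BJ)/def2-SVP. The group stands on C7. The bond to ask about next is C7-O6. In the optimised structures, C7-O6 at the transition state of the nitro member, 1.98 Å, is shorter than that bond at the transition state of the chloro member, 2.06 Å. How far has that bond come? The share of its change in bond order that C7-O6 has made at the transition state of the chloro member, 31%, is smaller than that at the transition state of the nitro member, 39%. At the methylene end of the diene, the two members are about the same in the C2-C8 distance and the share of its change in bond order that C2-C8 has made, all at the transition state. Within the chloro member the two new bonds can be set against each other: at the transition state of the chloro member, C2-C8 is further along than C7-O6. As for the place of the saddle point on the path, the transition state is central in both members.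

The step ends in the ring products `Fc1c(F)c(F)c(C[C@@H]2CC=C[C@@H](Cl)O2)c(F)c1F` and `O=[N+]([O-])[C@@H]1C=CC[C@@H](Cc2c(F)c(F)c(F)c(F)c2F)O1`. Between the two ends of the step, the reaction energy in electronic energy between the separate, relaxed molecules of the two sides at ωB97M-V/def2-TZVP//B3LYP-D3(BJ)/def2-SVP in the gas phase for the chloro member, -34.2 kcal/mol, and that for the nitro member, -33.4 kcal/mol, are about the same.

Does the C7-O6 distance at the transition state go along with the barrier here?

In this pair the lower barrier in electronic energy above the separated molecules at ωB97M-V/def2-TZVP//B3LYP-D3(BJ)/def2-SVP in the gas phase goes with the longer C7-O6 distance at the transition state.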